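Look at what sits on and next to the reacting atoms in this reaction: `O=C1CC[N+:8](=[CH2:1])[N-:7]1.N#CC[C:4]#[CH:2]>>N#CC[C:4]1=[CH:2][N:7]2C(=O)CC[N:8]2[CH2:1]1`. The step drawn here, read from left to right, is a 1,3-dipolar cycloaddition of an azomethine imine to an alkyne. What sits where on the azomethine imine? C1 is a methylene end, joined by a double bond to N8, which bears the positive charge. N7, its neighbour in the five-membered ring, bears the negative charge and is bonded to a carbonyl carbon. The third neighbour of N8 is a ring methylene. And the alkyne? C2 is its terminal carbon and holds one hydrogen, while C4 holds a methylene that bears a cyano group. Which bonds change? C1-C4 forms, and N7-C2 forms. C1-N8 drops to a single bond, and C4-C2, a triple bond as drawn, is a double bond in the product. What do you get? You get a new five-membered ring of C1, C4, C2, N7 and N8, fused to the ring of the azomethine imine along the nitrogen-nitrogen bond, and the product has no formal charges. No structure was relaxed in a solvent model: each such model acts on the gas-phase geometries as they are; the barriers told here are electronic energies, all at B3LYP-D3(BJ)/def2-SVP; a barrier is counted from the separated molecules. This step has a barrier of 3.9 kcal/mol in the gas phase and one of 10.7 kcal/mol in a conductor-like polarizable continuum model of acetonitrile, and the shift is +6.8 kcal/mol. Across the 187 steps counted in this class, the median of the shifts is +3.1 kcal/mol, and +1.7 kcal/mol to +5.7 kcal/mol is the span of eight in ten; this step, itself counted, lies above that span. With a further step of the class in view, the estimate of the barrier in the conductor-like model of acetonitrile is the value in the gas phase plus 3.1 kcal/mol; that estimate has a margin of 2.6 kcal/mol, the farthest that the span runs from its median; such a margin leaves the continuum model's own error aside; the margin of this class is larger than half of its median shift (2.6 kcal/mol against 3.1 kcal/mol): in eight of ten counted steps the barrier shifts the same way, by +1.7 kcal/mol at one end and +5.7 kcal/mol at the other. With this step's own numbers the rule reads 3.9 kcal/mol plus 3.1 kcal/mol, or 7.0 kcal/mol, beside 10.7 kcal/mol computed in the conductor-like model of acetonitrile, so that 3.7 kcal/mol lies between the two, outside the margin; had nothing been added, 6.8 kcal/mol would lie between the two.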